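`C[C@@H:1]([F:2])[CH2:7][SiH3:5]`

On C1 of the left-hand molecule sit a fluorine atom, a methyl group and one hydrogen; on the neighbouring C7 sit two hydrogens and a silyl group, whose silicon is Si5. The reaction as drawn is `C[C@@H:1]([F:2])[CH2:7][SiH3:5]>>C[CH:1]=[CH2:7].[F:2][SiH3:5]`.

The step drawn here, read from left to right, is a four-centre beta-elimination of a 2-substituted ethylsilane.

What are the molecules? The single molecule on the left is a propylsilane with fluorine on the middle carbon of the propyl chain. The right side holds two separate molecules, propene and fluorosilane.

Which bonds are gone, and which are new? Two bonds of the left side are gone: Si5-C7 breaks and C1-F2 breaks. F2 passes from C1 to Si5, and Si5-F2 is the new bond.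

What do the two carbons become? C7-C1 rises to a double bond. C1 is the propene carbon bearing the methyl group, and C7 is the methylene end. C1 is a stereocentre on the left and none on the right.

Reaction energies are differences between the separate, relaxed molecules of the two sides; all energies are electronic energies in the gas phase; the geometries come from B3LYP-D3(BJ)/def2-SVP and stay the same at both levels.

This step's reaction energy is -9.7 kcal/mol at B3LYP/def2-SVP and -5.8 kcal/mol at B3LYP-D3(BJ)/def2-SVP; that is a shift of +3.9 kcal/mol.

In this class, with 174 steps counted, the same change of level shifts the reaction energy by +6.0 kcal/mol in the median, by +4.4 kcal/mol to +7.9 kcal/mol in eight of ten; among those counted, this step lies under that span.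

For a further step of this class, the reaction energy at B3LYP-D3(BJ)/def2-SVP is estimated as the one at B3LYP/def2-SVP plus 6.0 kcal/mol, usually to within 1.9 kcal/mol, that span's farthest reach from its median; the margin is on the shift between the two levels alone, not on how accurate either level is.

Worked on this step, -9.7 kcal/mol plus 6.0 kcal/mol makes -3.7 kcal/mol; at B3LYP-D3(BJ)/def2-SVP the calculation gives -5.8 kcal/mol, 2.1 kcal/mol away, outside the margin; without the median shift the two values lie 3.9 kcal/mol apart.

How often such an estimate holds was counted on some computed cases of the class; for further cases it may hold less often.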